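`C[C:3](C)([NH:5][NH:4]O)[CH3:7]`

A: Start with the carbon. C3 carries three methyl groups, one of them C7, and its fourth neighbour is N5. N5 bears one hydrogen and is joined to N4, which holds the hydroxyl group and H4.

B: And what is drawn on the two sides of the arrow?

A: The whole step reads `C[C:3](C)([NH:5][NH:4]O)[CH3:7]>>C[C-:3](C)/[NH+:5]=[N:4]\O.[CH4:7]`.

B: Then which bonds change, going by the drawing?

A: C7-H4 forms as a new bond, while C3-C7 and N4-H4 break. That makes one bond formed and two broken, and methane leaves the molecule. The fragment left behind is drawn with a negative charge on C3 and a positive charge on N5. The two nitrogens are joined by a double bond in that drawing, and the hydroxyl group stays on N4.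

B: Where does the geometry of this step come from?

A: The saddle point and the minima on both sides were optimised at B3LYP-D3(BJ)/def2-SVP. Each other level is a single point on those geometries.

B: That leaves two open questions. How high is the barrier of this step at each level, and how far does the number differ from one level to the next?

A: One convention comes before any number: energies are given in electronic energy at B3LYP-D3(BJ)/def2-SVP in the gas phase, unless something else is named, and a barrier is counted from the minimum at the reactant end of the path. At the level of the optimisation, the calculation gives a barrier in electronic energy above the minimum at the reactant end of the path at B3LYP-D3(BJ)/def2-SVP in the gas phase that comes to 66.6 kcal/mol.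

B: And the single points, one level at a time?

A: The first of them gives the methane loss a barrier in electronic energy above the minimum at the reactant end of the path at B3LYP/def2-SVP//B3LYP-D3(BJ)/def2-SVP in the gas phase that comes to 66.7 kcal/mol. Next comes a barrier in electronic energy above the minimum at the reactant end of the path at M06-2X/def2-TZVP//B3LYP-D3(BJ)/def2-SVP in the gas phase that comes to 74.2 kcal/mol. The last single point yields a barrier in electronic energy above the minimum at the reactant end of the path at ωB97M-V/def2-TZVP//B3LYP-D3(BJ)/def2-SVP in the gas phase that comes to 73.9 kcal/mol.

B: What about the two ends of the path, with methane gone and the charged fragment left?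

A: The step starts from the optimised level with a 23.1 kcal/mol reaction energy in electronic energy between the minima at the two ends of the path at B3LYP-D3(BJ)/def2-SVP in the gas phase. Then there is a 20.8 kcal/mol reaction energy in electronic energy between the minima at the two ends of the path at B3LYP/def2-SVP//B3LYP-D3(BJ)/def2-SVP in the gas phase. The third entry is a 31.5 kcal/mol reaction energy in electronic energy between the minima at the two ends of the path at M06-2X/def2-TZVP//B3LYP-D3(BJ)/def2-SVP in the gas phase. The fourth is a 32.5 kcal/mol reaction energy in electronic energy between the minima at the two ends of the path at ωB97M-V/def2-TZVP//B3LYP-D3(BJ)/def2-SVP in the gas phase.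

B: Back to the barrier, then. How far does each single point stand from the level of the optimisation, taken in the same order?

A: Set against B3LYP-D3(BJ)/def2-SVP, B3LYP/def2-SVP//B3LYP-D3(BJ)/def2-SVP moves the barrier, counted from the minimum at the reactant end of the path, by 0.1 kcal/mol, which counts as about the same, both in electronic energy in the gas phase. For the next level, set against B3LYP-D3(BJ)/def2-SVP, M06-2X/def2-TZVP//B3LYP-D3(BJ)/def2-SVP raises the barrier, counted from the minimum at the reactant end of the path, by 7.6 kcal/mol, both in electronic energy in the gas phase.

B: And the last one?

A: Set against B3LYP-D3(BJ)/def2-SVP, ωB97M-V/def2-TZVP//B3LYP-D3(BJ)/def2-SVP raises the barrier, counted from the minimum at the reactant end of the path, by 7.3 kcal/mol, both in electronic energy in the gas phase.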